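What happens to the atoms in `[H]/N=[CH:4]\[N:7](C)/[C:5](O)=[CH:9]\C>>[H]/N=[CH:4]\[CH:9](C)/[C:5](O)=[N:7]/C`, and how far is the barrier of a step like this corrected?

The bond to make is C4-C9 and the bond to break is N7-C4. The class of this step gathers steps that start from one molecule, drawn from two public data sets and recomputed at one level, in each of which, as here, a carbon-carbon bond forms, a carbon-nitrogen bond breaks, a carbon-nitrogen single bond becomes a double bond and a carbon-carbon double bond becomes a single bond. The class takes in which changing bonds share an atom and leaves out all else in a structure; in size the members go up to 10 non-hydrogen atoms.

Let us take it patiently from the drawing. The reactant is an open chain with no ring in it. N7 carries three groups: a methyl group, C4 and C5. C4 bears one hydrogen and a double bond to a terminal nitrogen, and that nitrogen carries a hydrogen of its own. C5 bears a hydroxyl group and a double bond to C9, and C9 bears one hydrogen and a methyl group. At the saddle point, C4, N7, C5 and C9 make up a ring of four atoms. In the product, C4-C9 is the new bond, N7-C5 rises to a double bond and C5-C9 drops to a single bond. N7 now bears its methyl group and that double bond, while C9 bears C4, C5, a methyl group and a hydrogen.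

B3LYP-D3(BJ)/def2-SVP, gas phase, for energies, geometries and harmonic frequencies alike; in this class one molecule passes through the saddle point, and both barriers count from the minimum at the reactant end of the path. The energy that vibrations keep at absolute zero, the zero-point energy, differs between starting point and saddle point: that difference is added to the electronic barrier. With zero-point energy the barrier of this step reads 52.0 kcal/mol, in electronic energy 54.0 kcal/mol: they differ by the correction, -2.0 kcal/mol. 194 of this class's steps give a median correction of -2.3 kcal/mol; their middle four fifths span -3.1 kcal/mol to -1.6 kcal/mol; the step told here lies inside that range. To estimate a further step of this class, take 2.3 kcal/mol off its electronic barrier and expect to be within 0.8 kcal/mol, as for at least four in five counted steps. Here: 51.7 kcal/mol with the median correction, 52.0 kcal/mol by the calculation: 0.3 kcal/mol apart, inside the margin.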